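Look at the ring with me, as a forecaster who saw only the drawn structures did. The forecaster thought at once of a ring that comes apart in a single cyclic shift of electrons. You can check the bookkeeping yourself on the drawn molecule `C[C:7]1=[N:6][C:2](=O)[CH:3](O)[NH:4][N:5]1C`. It is a ring of six atoms, and it ends up as two fragments, `[H]/[N:4]=[CH:3]\O` and `C/[C:7]([N:6]=[C:2]=O)=[N:5]\C`. Which bonds have to go? C3-C2 breaks, and N5-N4 breaks. One fragment keeps N4 and C3, and C3 carries the hydroxyl group. The other fragment keeps the chain from N5 through C7 and N6 to C2, and C2 carries the carbonyl oxygen.

How did the reasoning go on from there? The forecaster reasoned that the nitrogen-nitrogen link is weak by nature and should stretch readily. It thought that the carbon-carbon bond is stiffer and would therefore be extended a little less at the saddle point. The forecaster argued that splitting a ring into two neutral closed-shell fragments should cost energy, since the new multiple bonds would only partly repay the two single bonds given up. The forecaster concluded that the transition state should therefore be late, with both bonds well extended. For the barrier the forecaster expected a height of the kind met in unassisted ring fragmentations, and it thought that the lone pairs on the heteroatoms and the weak nitrogen-nitrogen link would moderate it.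

Now follow the calculation, one item at a time, starting with geometry. Where does the carbon-carbon bond begin? The optimised structures have C3-C2 at 1.54 Å at the reactant end of the path, and then C3-C2 at 1.87 Å at the transition state. On that distance, the forecast of 2.15 Å for C3-C2 came out 0.28 Å too long. What about the other breaking bond? Here you find N5-N4 at 1.42 Å at the reactant end of the path, and at the saddle point N5-N4 at 2.02 Å at the transition state. The forecast of 2.25 Å for N5-N4 came out 0.23 Å too long.

Lengths tell you where the atoms are; bond orders tell you how much bonding is left. A word on definitions before you read them: bond orders are Wiberg bond orders in the IAO basis and charges are IAO charges, at B3LYP-D3(BJ)/def2-SVP. For the two breaking bonds, the bond order of C3-C2 at the transition state, 0.49, is larger than that of N5-N4, 0.43. Around the rest of the ring of six reacting atoms, the computed structure shows a bond order of 1.37 for C3-N4 at the transition state, a bond order of 1.49 for N5-C7 and a bond order of 1.45 for C2-N6. The remaining ring bond comes with a bond order of 1.33 for C7-N6. How does the whole change unfold? In the calculation, along the path the bonds change in one stage, and the saddle point carries a synchronicity of 0.88 at the transition state. It is a true saddle point, with a single imaginary frequency of 671i cm-1.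

How far along the way does this saddle point sit? Counted bond by bond, C3-C2 has made 46% of its change in bond order at the transition state, while N5-N4 has made 58% of its change in bond order. You can also read that on average the two breaking bonds stand at 52% of their change in bond order. As to the place of the saddle point on the path, the blind forecast that the transition state would be late does not hold: the saddle point is central.

That leaves the energies, and you need a convention for them: barriers are counted from the minimum at the reactant end of the path; unless something else is named they are given in electronic energy, in the gas phase, at ωB97M-V/def2-TZVP//B3LYP-D3(BJ)/def2-SVP. What does the fragmentation return from one end to the other? The two ends of the path are separated by a -6.9 kcal/mol reaction energy in electronic energy between the minima at the two ends of the path at ωB97M-V/def2-TZVP//B3LYP-D3(BJ)/def2-SVP in the gas phase. At this level and between these minima, the blind forecast that splitting the ring would cost energy does not hold. And how high is the climb to the saddle point? The calculation finds a 47.6 kcal/mol barrier in electronic energy above the minimum at the reactant end of the path at ωB97M-V/def2-TZVP//B3LYP-D3(BJ)/def2-SVP in the gas phase. For this height, the blind forecast of 38.0 kcal/mol for the barrier in electronic energy above the minimum at the reactant end of the path at ωB97M-V/def2-TZVP//B3LYP-D3(BJ)/def2-SVP in the gas phase came out 9.6 kcal/mol too low.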